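Reading this one as I would read a bottle label, I start with what sits on the reacting atoms. The starting material is `COC(=O)Oc1cc[c:1]([O:4][C:2](=[S:3])OC)cc1`. C1 is a carbon of a benzene ring and carries O4. O4 is joined to C2, and C2 holds a methoxy group and a double bond to S3. Across the ring from C1 sits a carbonate group with its own methyl end, drawn the same on both sides of the arrow.

The reaction as drawn is `COC(=O)Oc1cc[c:1]([O:4][C:2](OC)=[S:3])cc1>>COC(=O)Oc1cc[c:1]([S:3][C:2](OC)=[O:4])cc1`. On the product side, `COC(=O)Oc1cc[c:1]([S:3][C:2](=[O:4])OC)cc1`, S3 sits on the ring, while C2 keeps its methoxy group and now has a double bond to O4. So C1-S3 forms and C1-O4 breaks. O4-C2 rises to a double bond, and C2-S3 drops to a single bond. As drawn, from left to right, this step is a 1,3 shift of an aryl group from oxygen to sulfur in O-aryl thiono compounds.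

A chemist planning around this step has some plain questions. How high is the barrier? How far does that number differ from one level to another? How much energy separates the two ends of the step?

The saddle point and the minima on both sides were optimised at B3LYP-D3(BJ)/def2-SVP. Every other level here is a single point on those structures. Here the level is B3LYP-D3(BJ)/def2-SVP in the gas phase, energies are told in electronic energy and a barrier is measured from the reactant at its lowest located minimum, save where something else is named.

The optimisation itself leaves the step with a 44.6 kcal/mol barrier in electronic energy above the reactant at its lowest located minimum at B3LYP-D3(BJ)/def2-SVP in the gas phase. The first single point brings a 45.6 kcal/mol barrier in electronic energy above the reactant at its lowest located minimum at PBE0-D3(BJ)/def2-SVP//B3LYP-D3(BJ)/def2-SVP in the gas phase. Next comes a 47.9 kcal/mol barrier in electronic energy above the reactant at its lowest located minimum at M06-2X/6-311+G(d,p)//B3LYP-D3(BJ)/def2-SVP in the gas phase. The calculation then has a 48.6 kcal/mol barrier in electronic energy above the reactant at its lowest located minimum at M06-2X/def2-TZVP//B3LYP-D3(BJ)/def2-SVP in the gas phase. After that stands a 48.7 kcal/mol barrier in electronic energy above the reactant at its lowest located minimum at ωB97X-D/def2-SVP//B3LYP-D3(BJ)/def2-SVP in the gas phase. The last of the series is a 46.0 kcal/mol barrier in electronic energy above the reactant at its lowest located minimum at ωB97M-V/def2-TZVP//B3LYP-D3(BJ)/def2-SVP in the gas phase.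

Now the two ends of the step, the thiono reactant with its aryl group on oxygen and the product with its aryl group on sulfur. The optimisation gives a -13.3 kcal/mol reaction energy in electronic energy between the reactant and the product, each at its lowest located minimum at B3LYP-D3(BJ)/def2-SVP in the gas phase. The first single point brings a -13.4 kcal/mol reaction energy in electronic energy between the reactant and the product, each at its lowest located minimum at PBE0-D3(BJ)/def2-SVP//B3LYP-D3(BJ)/def2-SVP in the gas phase. Next comes a -14.0 kcal/mol reaction energy in electronic energy between the reactant and the product, each at its lowest located minimum at M06-2X/6-311+G(d,p)//B3LYP-D3(BJ)/def2-SVP in the gas phase. The calculation then has a -13.8 kcal/mol reaction energy in electronic energy between the reactant and the product, each at its lowest located minimum at M06-2X/def2-TZVP//B3LYP-D3(BJ)/def2-SVP in the gas phase. After that stands a -13.1 kcal/mol reaction energy in electronic energy between the reactant and the product, each at its lowest located minimum at ωB97X-D/def2-SVP//B3LYP-D3(BJ)/def2-SVP in the gas phase. The last of the series is a -15.1 kcal/mol reaction energy in electronic energy between the reactant and the product, each at its lowest located minimum at ωB97M-V/def2-TZVP//B3LYP-D3(BJ)/def2-SVP in the gas phase.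

How far, then, does each barrier stand from the one that came with the optimised structures? Taking the single points in the same order, with B3LYP-D3(BJ)/def2-SVP as the reference, PBE0-D3(BJ)/def2-SVP//B3LYP-D3(BJ)/def2-SVP moves the barrier, counted from the reactant at its lowest located minimum, by no more than 1.0 kcal/mol, in electronic energy in the gas phase: the two values count as about the same. Then, with B3LYP-D3(BJ)/def2-SVP as the reference, M06-2X/6-311+G(d,p)//B3LYP-D3(BJ)/def2-SVP gives a barrier, counted from the reactant at its lowest located minimum, that is 3.3 kcal/mol higher, in electronic energy in the gas phase. For the next single point, with B3LYP-D3(BJ)/def2-SVP as the reference, M06-2X/def2-TZVP//B3LYP-D3(BJ)/def2-SVP gives a barrier, counted from the reactant at its lowest located minimum, that is 4.0 kcal/mol higher, in electronic energy in the gas phase. Turning to the one after it, with B3LYP-D3(BJ)/def2-SVP as the reference, ωB97X-D/def2-SVP//B3LYP-D3(BJ)/def2-SVP gives a barrier, counted from the reactant at its lowest located minimum, that is 4.1 kcal/mol higher, in electronic energy in the gas phase. And for the last in the series, with B3LYP-D3(BJ)/def2-SVP as the reference, ωB97M-V/def2-TZVP//B3LYP-D3(BJ)/def2-SVP gives a barrier, counted from the reactant at its lowest located minimum, that is 1.4 kcal/mol higher, in electronic energy in the gas phase.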